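A: Start with what is drawn. Both reactants are five-membered rings: `CC(=O)[C:2]1=[CH:1][C@H:8](c2ccccc2)[S:7](=O)(=O)[CH2:4]1` for the acetyl member and `C[C:2]1=[CH:1][C@H:8](c2ccccc2)[S:7](=O)(=O)[CH2:4]1` for the methyl member. In each, S7 is bonded to C8 and C4, C8 carries the phenyl group, and C1 and C2 share the double bond.

B: And the one change?

A: It is the group on C2, acetyl in one member and methyl in the other. C2 has no bond to S7. It stands next to C4, one end of a breaking bond.

B: Which bonds have to change?

A: C8-S7 and C4-S7 break, and sulfur dioxide leaves. C1-C2 drops to a single bond, while C8-C1 and C2-C4 rise to double bonds.

B: What would one expect from the structures alone?

A: The forecaster reasoned that the acetyl group would already be conjugated with C1-C2 in the reactant. It pictured electron density flowing from the breaking bonds into the carbon framework at the transition state. It mistakenly held that the acetyl group should oppose that flow, whereas a methyl group would be comfortable with it; in fact acetyl is an electron acceptor that would welcome such a flow, and methyl is a weak donor. The forecaster concluded that the methyl member should have the lower barrier. It guessed a size for the gap as well. Barriers are counted from the reactant at its lowest located minimum; unless something else is named they are given in electronic energy, in the gas phase, at ωB97M-V/def2-TZVP//B3LYP-D3(BJ)/def2-SVP. On the ordering of the two members, the blind forecast that the methyl member would have the lower barrier does not hold: the barrier in electronic energy above the reactant at its lowest located minimum at ωB97M-V/def2-TZVP//B3LYP-D3(BJ)/def2-SVP in the gas phase for the methyl member, 29.9 kcal/mol, is higher than that for the acetyl member, 28.0 kcal/mol.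

B: And the size of the gap?

A: The blind forecast of 1.5 kcal/mol for the gap by which the methyl member would lie below the other, both barriers taken in electronic energy above the reactant at its lowest located minimum at ωB97M-V/def2-TZVP//B3LYP-D3(BJ)/def2-SVP in the gas phase, came out 3.4 kcal/mol too large. Side by side in the calculation, the barrier in electronic energy above the reactant at its lowest located minimum at ωB97M-V/def2-TZVP//B3LYP-D3(BJ)/def2-SVP in the gas phase of the methyl member lies 1.9 kcal/mol above that of the acetyl member.

B: Then to the transition states.

A: There the two breaking bonds, C8-S7 and C4-S7, are the ones to look at. By bond order is meant the Wiberg bond order in the IAO basis, at B3LYP-D3(BJ)/def2-SVP.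

B: How far has each bond come in the two members?

A: The two members are about the same in the mean share of their change in bond order that the two breaking bonds have made, the share of its change in bond order that C8-S7 has made and the share of its change in bond order that C4-S7 has made, all at the transition state. Within each member, at the transition state of the acetyl member, C4-S7 is less advanced than C8-S7, and at the transition state of the methyl member, C8-S7 is further along than C4-S7.

B: How evenly do the two bonds change?

A: The synchronicity at the transition state of the acetyl member, 0.66, is smaller than that at the transition state of the methyl member, 0.74.

B: Where on the path does the saddle point sit?

A: The transition state is central in both members.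

B: And where does the step end?

A: With the diene and sulfur dioxide apart, the reaction energy in electronic energy between the separate, relaxed molecules of the two sides at ωB97M-V/def2-TZVP//B3LYP-D3(BJ)/def2-SVP in the gas phase for the acetyl member, 16.3 kcal/mol, and that for the methyl member, 15.5 kcal/mol, are about the same.

B: Is there a second pair of barriers to set beside the first?

A: There is: the barrier in electronic energy above the reactant at its lowest located minimum at B3LYP-D3(BJ)/def2-SVP in the gas phase for the methyl member, 16.1 kcal/mol, is higher than that for the acetyl member, 14.1 kcal/mol.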